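The question: for the step `F/[CH:7]=[CH:5]/[CH:3]=[CH2:4].N#Cc1cccc([CH:1]=[O:8])c1>>N#Cc1cccc([C@H:1]2[CH2:4][CH:3]=[CH:5][C@H:7](F)[O:8]2)c1`, what barrier and reaction energy does each level of theory give when the structures of the saddle point and of the minima stay as one optimisation left them?

The bonds change in a ring of six reacting atoms at the saddle point, made up of C1, C4, C3, C5, C7 and O8, and the transition state is exo. C1 is the carbonyl carbon of the aldehyde and carries the cyanophenyl group, while C7 is the diene carbon that carries fluorine. Two bonds form: C4-C1 closes between the methylene end and the carbonyl carbon, and C7-O8 closes between the fluorinated carbon and the oxygen. C1-O8 drops to a single bond, C4-C3 drops to a single bond, C5-C7 drops to a single bond, and C3-C5 rises to a double bond. As drawn, from left to right, this step is a hetero-Diels-Alder reaction of a diene with a heterodienophile.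

The saddle point and the minima on both sides were optimised at B3LYP-D3(BJ)/def2-SVP in gas phase, and every other level is a single point on those structures. How high is the barrier at the level of the optimisation? What does each other level give for the barrier and for the reaction energy, and how far does each barrier lie from the first value?

For the energies, energies are given in electronic energy at B3LYP-D3(BJ)/def2-SVP in the gas phase and a barrier is counted from the separated molecules, unless something else is named. The optimisation level places the saddle point at a barrier of 17.7 kcal/mol in electronic energy above the separated molecules at B3LYP-D3(BJ)/def2-SVP in the gas phase. For the whole step it gives a reaction energy that comes to -31.2 kcal/mol in electronic energy between the separate, relaxed molecules of the two sides at B3LYP-D3(BJ)/def2-SVP in the gas phase.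

The functional comes up for inspection with the basis set held: B3LYP/def2-SVP leaves out the dispersion term. This single point yields a barrier of 25.9 kcal/mol in electronic energy above the separated molecules at B3LYP/def2-SVP//B3LYP-D3(BJ)/def2-SVP in the gas phase. Across the whole step it yields a reaction energy that comes to -24.7 kcal/mol in electronic energy between the separate, relaxed molecules of the two sides at B3LYP/def2-SVP//B3LYP-D3(BJ)/def2-SVP in the gas phase. With B3LYP-D3(BJ)/def2-SVP as the reference, B3LYP/def2-SVP//B3LYP-D3(BJ)/def2-SVP gives a barrier, counted from the separated molecules, that is 8.2 kcal/mol higher, in electronic energy in the gas phase.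

Now the basis set is exchanged, with the functional and its dispersion term kept, and the Pople basis comes first. Its single point brings a barrier of 16.9 kcal/mol in electronic energy above the separated molecules at B3LYP-D3(BJ)/6-31G(d)//B3LYP-D3(BJ)/def2-SVP in the gas phase. The two sides of the step are separated by a reaction energy that comes to -31.1 kcal/mol in electronic energy between the separate, relaxed molecules of the two sides at B3LYP-D3(BJ)/6-31G(d)//B3LYP-D3(BJ)/def2-SVP in the gas phase. With B3LYP-D3(BJ)/def2-SVP as the reference, B3LYP-D3(BJ)/6-31G(d)//B3LYP-D3(BJ)/def2-SVP moves the barrier, counted from the separated molecules, by no more than 0.8 kcal/mol, in electronic energy in the gas phase: the two values count as about the same.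

The triple-zeta basis is next. Its single point brings a barrier of 21.2 kcal/mol in electronic energy above the separated molecules at B3LYP-D3(BJ)/def2-TZVP//B3LYP-D3(BJ)/def2-SVP in the gas phase. For the whole step the calculation has a reaction energy that comes to -25.2 kcal/mol in electronic energy between the separate, relaxed molecules of the two sides at B3LYP-D3(BJ)/def2-TZVP//B3LYP-D3(BJ)/def2-SVP in the gas phase. With B3LYP-D3(BJ)/def2-SVP as the reference, B3LYP-D3(BJ)/def2-TZVP//B3LYP-D3(BJ)/def2-SVP gives a barrier, counted from the separated molecules, that is 3.5 kcal/mol higher, in electronic energy in the gas phase.

Two other functionals remain, and the hybrid with the triple-zeta basis stands first among them. It assigns the step a barrier of 17.8 kcal/mol in electronic energy above the separated molecules at PBE0-D3(BJ)/def2-TZVP//B3LYP-D3(BJ)/def2-SVP in the gas phase. Between the two sides it assigns a reaction energy that comes to -35.3 kcal/mol in electronic energy between the separate, relaxed molecules of the two sides at PBE0-D3(BJ)/def2-TZVP//B3LYP-D3(BJ)/def2-SVP in the gas phase. With B3LYP-D3(BJ)/def2-SVP as the reference, PBE0-D3(BJ)/def2-TZVP//B3LYP-D3(BJ)/def2-SVP moves the barrier, counted from the separated molecules, by no more than 0.1 kcal/mol, in electronic energy in the gas phase: the two values count as about the same.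

The range-separated functional closes the series. Its single point comes to a barrier of 23.3 kcal/mol in electronic energy above the separated molecules at ωB97X-D/6-311+G(d,p)//B3LYP-D3(BJ)/def2-SVP in the gas phase. Over the whole step it comes to a reaction energy that comes to -32.9 kcal/mol in electronic energy between the separate, relaxed molecules of the two sides at ωB97X-D/6-311+G(d,p)//B3LYP-D3(BJ)/def2-SVP in the gas phase. With B3LYP-D3(BJ)/def2-SVP as the reference, ωB97X-D/6-311+G(d,p)//B3LYP-D3(BJ)/def2-SVP gives a barrier, counted from the separated molecules, that is 5.6 kcal/mol higher, in electronic energy in the gas phase.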